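`C[C@@:8]1(c2ccncc2)[CH:3]=[CH:6][C:2]1=O`

The reactant holds a four-membered ring. C8 carries a methyl group and a pyridyl ring, and it is bonded to C2 and to C3. C2 bears the carbonyl oxygen. C3 and C6 each carry one hydrogen and are joined by the double bond of the ring, and C6 is bonded to C2. The reaction as drawn is `C[C@@:8]1(c2ccncc2)[CH:3]=[CH:6][C:2]1=O>>C/[C:8](c1ccncc1)=[CH:3]/[CH:6]=[C:2]=O`. As drawn, from left to right, this step is an electrocyclic ring opening of a cyclobutenone to a vinylketene. C2-C8 breaks. C6-C3 drops to a single bond, while C3-C8 and C2-C6 each rise to a double bond, and C2 ends in the ketene unit.

From these structures one would expect C8 to develop partial trigonal, radical-like character as the ring bond lengthened. The pyridyl ring should delocalize that character, and the methyl group should add a small inductive contribution. The ketene-forming side should also make the opening easier. The forecaster concluded that the barrier should come out lower than for an unsubstituted ring of this type. The forecaster judged that the overall energy change would be small, and it concluded that the transition state should be central. The forecaster argued that the cleavage of C2-C8 and the shift of the pi bonds would happen together, and it pictured a single stage with no intermediate.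

For the numbers along the path, the level is B3LYP-D3(BJ)/def2-SVP in the gas phase and the energies are given in electronic energy, unless something else is named; a barrier is counted from the minimum at the reactant end of the path. Bond orders are Wiberg bond orders in the IAO basis. Where on the stretch does C2-C8 pass the midpoint of its change? C2-C8 reaches half of its change at 60% of the stretch of the path in which the bonds change. Where does the transition state lie? The transition state lies at 67% of that stretch. The bond to look at is C2-C8: at 67% of the stretch of the path in which the bonds change the electronic energy at B3LYP-D3(BJ)/def2-SVP in the gas phase is 23.4 kcal/mol above the minimum at the reactant end of the path, with C2-C8 at 2.12 Å (bond order 0.38).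

How high is the climb? The calculation gives a barrier of 27.5 kcal/mol in electronic energy above the minimum at the reactant end of the path at ωB97M-V/def2-TZVP//B3LYP-D3(BJ)/def2-SVP in the gas phase. Beside it stands a barrier of 23.4 kcal/mol in electronic energy above the minimum at the reactant end of the path at B3LYP-D3(BJ)/def2-SVP in the gas phase. The blind forecast of 27.0 kcal/mol for the barrier in electronic energy above the minimum at the reactant end of the path at B3LYP-D3(BJ)/def2-SVP in the gas phase lies 3.6 kcal/mol over the calculated value. On where the saddle point sits, the blind forecast that the transition state would be central does not hold: judged by how far the bond change has come at the transition state, 61% (under 40% early, over 60% late), the transition state is late; the per cent of the stretch says where it lies on the way, which is another measure. The blind forecast that the path would run in one stage holds: the path has a single stage.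

Then C2-C8 is the bond to look at again: at 98% of the stretch of the path in which the bonds change the electronic energy at B3LYP-D3(BJ)/def2-SVP in the gas phase is 13.9 kcal/mol above the minimum at the reactant end of the path, with C2-C8 at 2.45 Å (bond order 0.11). The point at 98% of that stretch is not the path's end: its energy stands 21.2 kcal/mol above the minimum at the product end of the path. The calculation finds a reaction energy in electronic energy between the minima at the two ends of the path at B3LYP-D3(BJ)/def2-SVP in the gas phase that comes to -7.3 kcal/mol.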